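`N=[C:8]1[CH2:9][C:2](=O)[CH2:6]1`

Note to self, for later. The ring in which the bonds change has four carbons: C8, C9, C2 and C6, bonded in that order round the ring. The reaction as drawn is `N=[C:8]1[CH2:9][C:2](=O)[CH2:6]1>>O=[C:2]=[CH2:9].N=[C:8]=[CH2:6]`. Two carbon-carbon bonds break and two carbon-carbon single bonds become double bonds: this step and the other members of its class, steps that start from one molecule, taken from two public data sets and computed anew, share this pattern of bonds. Of a structure only the changing bonds, and which of them have an atom in common, decide on membership; 10 non-hydrogen atoms is the largest member's size.

The reactant, `N=[C:8]1[CH2:9][C:2](=O)[CH2:6]1`, is a cyclobutane ring carrying two double bonds that point out of the ring. C2 is a ketone carbon: it holds the oxygen by a double bond and carries no hydrogen. C8 is an imine carbon: it holds a nitrogen by a double bond, and that nitrogen bears one hydrogen. C2 and C8 share no bond. Two methylene carbons, C9 and C6, link them, each with two hydrogens, and the ring carries no other substituent.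

C9-C8 breaks and C6-C2 breaks. These two bonds are opposite edges of the ring and share no atom. The other two ring bonds are the ones that change order: C9-C2 rises to a double bond and C6-C8 rises to a double bond.

One molecule gives two: `O=[C:2]=[CH2:9]`, a ketene in which C2 now bears double bonds to oxygen and to C9, and `N=[C:8]=[CH2:6]`, a ketenimine in which C8 now bears double bonds to nitrogen and to C6.

One level throughout, B3LYP-D3(BJ)/def2-SVP, geometries and harmonic frequencies included; 298.15 K, an ideal gas at 1 atm; in this class one molecule passes through the saddle point; each barrier is taken from the minimum at the reactant end of the path. From electronic to Gibbs free energy a barrier adds three changes: zero-point energy, thermal enthalpy, and entropy times minus the temperature. For this step the calculation gives 47.1 kcal/mol in electronic energy and 44.0 kcal/mol in free energy: its correction is -3.1 kcal/mol. Taken alone the entropy term amounts to -0.6 kcal/mol; with one molecule, translation is kept and rotation nearly so, and what changes is vibration. 63 steps counted for the class: a median correction of -3.3 kcal/mol, four in five between -5.0 kcal/mol and -1.7 kcal/mol; this step's correction lies inside that range. To estimate a further step of this class, take 3.3 kcal/mol off its electronic barrier and expect to be within 1.7 kcal/mol, as for at least four in five counted steps. The rule's answer for this step is 43.8 kcal/mol, the calculated barrier 44.0 kcal/mol; they part by 0.2 kcal/mol: inside the margin.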